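Start at the reactant end of the path, with the step as drawn: `Br[C:3]1=[CH:2]CCC[C@@H:1]1[N:6]=[N+:7]=[N-:9]>>Br[C:3]1=[CH:1]CCC[C@H:2]1[N:9]=[N+:7]=[N-:6]`.

In the left-hand structure the ring holds six carbon atoms and carries a bromine atom and an azide group. C3 bears the bromine and is double-bonded to C2. C1 stands next to C3 and holds the azide group through N6, and the chain runs on from N6 through N7 to the terminal N9. N6 and N9 are the two ends of the azide chain, and N7 is its centre. C1 and C2 each carry one hydrogen. Between C1 and C2 the ring runs through C3 on one side and through three methylene groups on the other. As drawn, from left to right, this step is a [3,3]-sigmatropic shift of an allylic azide (Winstein rearrangement). The two sides of this step are mirror images of one molecule, which a drawing without stereo marks does not show: the step is degenerate.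

In the right-hand structure N9 sits on C2, and N6 is the free end of the chain. Read from the drawing, N9-C2 forms and N6-C1 breaks. C3-C2 drops to a single bond and C1-C3 rises to a double bond. The bromine stays on C3 on both sides. Each side has the azide group on a ring carbon next to the bromine-bearing C3.

Two conventions are needed to follow these atoms along the path. Unless something else is named, an energy here is an electronic energy at B3LYP-D3(BJ)/def2-SVP in the gas phase, and a barrier is counted from the minimum at the reactant end of the path. Bond orders are Wiberg bond orders in the IAO basis. Along the path the bonds change in one stage. Look at the pair N9 and C2 and the pair N6 and C1 on the climb: 24% into the stretch of the path in which the bonds change, the electronic energy at B3LYP-D3(BJ)/def2-SVP in the gas phase stands at 18.9 kcal/mol above the minimum at the reactant end of the path; N9-C2 is 2.42 Å long (bond order 0.12), N6-C1 is 1.80 Å long (0.65).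

Where does the transition state lie? The transition state lies at 50% of the stretch of the path in which the bonds change. The two forming and breaking bonds have made 50% of their change in bond order at the transition state, on average: by that measure (under 40% early, over 60% late) it is central; where it lies on the way, in per cent of the stretch, is another measure.

How high does it stand? The climb comes out as a barrier in electronic energy above the minimum at the reactant end of the path at B3LYP-D3(BJ)/def2-SVP in the gas phase that comes to 25.3 kcal/mol. Beside it stands a barrier in electronic energy above the minimum at the reactant end of the path at ωB97M-V/def2-TZVP//B3LYP-D3(BJ)/def2-SVP in the gas phase that comes to 27.7 kcal/mol.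

Do N6-C1 and N9-C2 change together or one after the other? Along the path N9-C2 lags behind N6-C1. N6-C1 is half changed at 38% of the stretch of the path in which the bonds change, and N9-C2 is half changed at 62% of that stretch.

Now turn to N9-C2 and N6-C1 again: 100% into the stretch of the path in which the bonds change, the electronic energy at B3LYP-D3(BJ)/def2-SVP in the gas phase stands at 8.6 kcal/mol above the minimum at the reactant end of the path; N9-C2 is 1.54 Å long (bond order 0.86), N6-C1 is 2.72 Å long (0.03).

At 100% of that stretch the path is not yet at its end: the energy there lies 8.6 kcal/mol above the minimum at the product end of the path. The calculation gives a reaction energy of 0.0 kcal/mol in electronic energy between the minima at the two ends of the path at B3LYP-D3(BJ)/def2-SVP in the gas phase.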